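On the left of `C[C:6]([CH3:3])=[CH:1][N-:7][N+:2]#[C:5]c1ccc(C#N)cc1>>C[C:6](=[CH2:3])/[CH:1]=[N:7]\[N:2]=[CH:5]\c1ccc(C#N)cc1`, C6 carries two methyl groups, one of them built on C3, and a double bond to C1. C1 bears one hydrogen and is joined to N7. N7 carries the formal negative charge, N2 carries the formal positive charge, and N2 is triple-bonded to C5. C5 holds a benzene ring with a cyano group at the para position. As drawn, from left to right, this step is a [1,6] shift of hydrogen from a methyl group, cis to the dipole on the far carbon of the vinyl group, to the nitrile carbon of an N-vinyl nitrile imine, giving an azine. This shift is one of two rival steps of this nitrile imine, and this calculation does not show it to beat the other, ring closure to a 4H-pyrazole.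

The molecule on the left is the nitrile imine, with its dipole spread over C5, N2 and N7 and its vinyl group made up of C1 and C6. The molecule on the right is the azine, and its chain of six reacting atoms runs C3, C6, C1, N7, N2, C5. One bond is new on the product side, H3-C5, and one is gone, H3-C3: H3 passes from C3 to C5. The drawn bonds along the chain change with it. C3-C6 rises to a double bond, and C6-C1 drops to a single bond. C1-N7 rises to a double bond, and N2-C5 goes from triple to double. C3 starts as a methyl carbon with three hydrogens and ends as a methylene end with two. C5 starts with two neighbours, N2 and the ring, and ends with the former H3 as a third. The formal charges on N2 and N7 are gone on the product side, and the azine is drawn neutral at every atom.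

The comparison is of electronic energies in the gas phase; the geometries come from B3LYP-D3(BJ)/def2-SVP and stay the same at both levels; each reaction energy is taken between the reactant and the product, each at its lowest located minimum. The reaction energy of this step is -19.7 kcal/mol at B3LYP-D3(BJ)/def2-SVP, -27.0 kcal/mol at ωB97M-V/def2-TZVP, a shift of -7.3 kcal/mol. Among the 99 steps counted for this class, the shift has its median at -7.2 kcal/mol; -8.6 kcal/mol to -5.9 kcal/mol holds eight of ten; this step is among those counted and lies inside that span. On a further step of the class, its reaction energy at B3LYP-D3(BJ)/def2-SVP less 7.2 kcal/mol stands for the one at ωB97M-V/def2-TZVP, allowing 1.4 kcal/mol (how far that span reaches from its median); the margin tells how well the one level can stand in for the other in this class, not how accurate either is. This step by the rule: -19.7 kcal/mol less 7.2 kcal/mol comes to -26.9 kcal/mol, against -27.0 kcal/mol at ωB97M-V/def2-TZVP; the two values lie 0.1 kcal/mol apart, inside the margin; taken over unchanged, the value at B3LYP-D3(BJ)/def2-SVP would lie 7.3 kcal/mol from the one at ωB97M-V/def2-TZVP.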